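The first thought on seeing the structures goes to what the drawing demands: `CO[C:8](C)=[C:7]=O.COC(C[CH:1]=[O:6])OC>>COC(C[C@@H:1]1[C@@:8](C)(OC)[C:7](=O)[O:6]1)OC`. As drawn, from left to right, this step is a [2+2] cycloaddition of a ketene with a carbonyl compound to a beta-lactone. Partner A is `CO[C:8](C)=[C:7]=O`, which bears C7 and C8, and partner B is `COC(C[CH:1]=[O:6])OC`, which bears C1 and O6.

Two bonds form, C8-C1 and C7-O6. C8-C7 drops to a single bond. C1-O6 drops to a single bond. In partner A, C7 stands between C8 and a terminal oxygen atom, with a double bond on either side. C8 bears a methoxy group and a methyl group. In partner B, C1 bears one hydrogen and a methylene group, and that methylene group leads to a carbon with two methoxy groups. The drawn product holds a four-membered ring with one carbonyl group in it. The oxygen on C7 stays in place as the carbonyl oxygen of the ring.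

The forecaster reasoned that C7 was the electrophilic centre and that O6 was the nucleophile closing onto it. The forecaster judged C8 and C1 to be somewhat electron-poor and encumbered centres, though it was mistaken to count C8, the nucleophilic carbon of the ketene, as electron-poor. It reasoned that a carbon-carbon bond between them should trail the bond to oxygen by a wide margin. The forecaster pictured a concerted but strongly asynchronous passage, with C7-O6 well on the way to its final length and C8-C1 still long. The forecaster reasoned from an average of the advanced bond to oxygen and the barely formed bond between carbons, and it concluded that the transition state should be central. The forecaster assumed that the methoxy group on C8 should make C7 slightly less electrophilic. The forecaster reasoned that the side chain of the aldehyde was remote and should change matters only a little. The forecaster argued that no acid was at hand to activate the carbonyl, and it concluded that the uncatalysed step should carry a barrier of its full height.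

From here the account turns to the computed path. In the calculation, the path has a single stage. Orbital energies of the separate molecules are the next thing to read. The calculation sets out the HOMO of partner A at -5.4 eV at B3LYP-D3(BJ)/def2-SVP and the LUMO of partner A at -1.4 eV at B3LYP-D3(BJ)/def2-SVP. Beside them stand the HOMO of partner B at -6.9 eV at B3LYP-D3(BJ)/def2-SVP and the LUMO of partner B at -0.8 eV at B3LYP-D3(BJ)/def2-SVP. Across the pair, the gap from the HOMO of partner A to the LUMO of partner B at B3LYP-D3(BJ)/def2-SVP, 4.6 eV, is smaller than the gap from the HOMO of partner B to the LUMO of partner A at B3LYP-D3(BJ)/def2-SVP, 5.5 eV.

Geometry is the next question: how long are the two new contacts at the saddle point? The closed ring carries a C8-C1 distance of 1.55 Å at the product end of the path. The saddle point has a C8-C1 distance of 2.36 Å at the transition state. The forecast of 2.40 Å for C8-C1 is 0.04 Å longer than the calculated value and counts as a hit. The closed ring also carries a C7-O6 distance of 1.36 Å at the product end of the path. The saddle point shows a C7-O6 distance of 1.80 Å at the transition state. On the bond to oxygen, the forecast of 1.80 Å for C7-O6 is exactly the calculated value and counts as a hit.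

How far have the bonds come there? The charges are IAO charges and the bond orders are of Wiberg's kind, in the IAO basis, at B3LYP-D3(BJ)/def2-SVP. The saddle point has a bond order of 0.25 for C8-C1 at the transition state and a bond order of 0.40 for C7-O6. The bonds drawn double in the partners show a bond order of 1.35 for C8-C7 and a bond order of 1.35 for C1-O6. Counted as progress, C8-C1 stands at 26% of its change in bond order, and C7-O6 stands at 38% of its change in bond order. The two forming bonds have made 32% of their change in bond order on average. The blind forecast that the transition state would be central does not hold: the saddle point is early.

What remains is the energy. Here energies are given in electronic energy at ωB97M-V/def2-TZVP//B3LYP-D3(BJ)/def2-SVP in the gas phase, unless something else is named, and a barrier is counted from the complex of the two partners. The step as a whole comes with a -38.4 kcal/mol reaction energy in electronic energy between the minima at the two ends of the path at ωB97M-V/def2-TZVP//B3LYP-D3(BJ)/def2-SVP in the gas phase. For the climb itself, with the saddle point and the minima on both sides kept as optimised at B3LYP-D3(BJ)/def2-SVP, the barrier in electronic energy above the complex of the two partners in the gas phase comes to 24.0 kcal/mol at B3LYP-D3(BJ)/def2-SVP, 23.0 kcal/mol at B3LYP-D3(BJ)/6-31G(d), 20.8 kcal/mol at PBE0-D3(BJ)/def2-SVP, 28.1 kcal/mol at ωB97X-D/def2-TZVP and 25.9 kcal/mol at ωB97M-V/def2-TZVP. The blind forecast of 30.0 kcal/mol for the barrier in electronic energy above the complex of the two partners at ωB97M-V/def2-TZVP//B3LYP-D3(BJ)/def2-SVP in the gas phase lies 4.1 kcal/mol over the calculated value.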